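`COC(=O)[N:6]=[N+:5]=[N-:2].C[CH:4]=[CH2:8]>>COC(=O)[N:6]1[N:5]=[N:2][C@H:4](C)[CH2:8]1`

`COC(=O)[N:6]=[N+:5]=[N-:2].O=[N+]([O-])[CH:4]=[CH2:8]>>COC(=O)[N:6]1[N:5]=[N:2][C@H:4]([N+](=O)[O-])[CH2:8]1`

As drawn, from left to right, either reaction is a 1,3-dipolar cycloaddition of an azide to an alkene.

The single change between the two structures is the group on C4: the methyl member has a methyl group there, the nitro member a nitro group. Everything else in the drawings is common to both. The azide partner is a methyl ester whose carbonyl carbon carries the azide chain through N6. That chain runs N6, N5, N2, with a positive formal charge on N5 and a negative one on N2. The alkene partner is propene in the methyl member and nitroethene in the nitro member. Its double bond joins C4, which bears the changed group, to C8, a methylene end. Two new bonds form in both reactions: N6-C8 closes one side of the ring and N2-C4 the other. C8-C4 drops to a single bond, and no bond breaks as drawn. The changed group sits directly on C4, an atom that gains a bond. Each product is a five-membered ring of N6, N5, N2, C4 and C8. In that ring, N6 bears the ester group and is joined to N5 by a single bond, N5 and N2 are joined by a double bond, C8 is a methylene, and C4 is a stereocentre bearing a hydrogen and the methyl or nitro group.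

The geometries come from B3LYP-D3(BJ)/def2-SVP for both levels; a barrier means, for both members, the height above the separated molecules; gaps of 1.0 kcal/mol or less are left uncalled; every barrier below is an electronic energy in the gas phase.

At B3LYP/def2-SVP, the methyl member has a barrier of 19.3 kcal/mol and the nitro member one of 17.5 kcal/mol, a gap of 1.8 kcal/mol with the nitro member as the lower.

The methyl member comes to a barrier of 13.9 kcal/mol at B3LYP-D3(BJ)/def2-SVP, the nitro member to one of 11.7 kcal/mol: the two lie 2.2 kcal/mol apart, and the nitro member has the lower barrier.

The barriers move by -5.4 kcal/mol for the methyl member and by -5.8 kcal/mol for the nitro member between B3LYP/def2-SVP and B3LYP-D3(BJ)/def2-SVP; the nitro member's barrier less the methyl member's makes a gap of -1.8 kcal/mol before the change and of -2.2 kcal/mol after, a move of 0.4 kcal/mol.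

Over 490 counted pairs, made of 505 reactions of this class, the sizes of the moves have these medians: 7.5 kcal/mol for a barrier, 0.6 kcal/mol for a gap; for eight of ten gaps the move is 1.3 kcal/mol or less; counted over the 267 pairs whose gap is called at B3LYP/def2-SVP: the same order at B3LYP-D3(BJ)/def2-SVP in 218, the other order in 1, too close to call in 48; this pair is one of those counted.

Where a further pair of the class comes in, carry the gap over from B3LYP/def2-SVP to B3LYP-D3(BJ)/def2-SVP unchanged and allow 1.3 kcal/mol, which covers eight cases of ten; a barrier by itself moves by 7.5 kcal/mol in the median, at least twice as far as a gap (0.6 kcal/mol); these numbers leave aside how near either level comes to the truth.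

This pair's gap moves by 0.4 kcal/mol, within the allowance of 1.3 kcal/mol; the nitro member has the lower barrier at B3LYP/def2-SVP and at B3LYP-D3(BJ)/def2-SVP alike: the order holds.

How often such an estimate holds was counted on some computed cases of the class; for further cases it may hold less often.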